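In `C=C[C:6]#[N+:8][O-:2].CO[C:3]#[CH:7]>>C=C[c:6]1[n:8][o:2][c:3](OC)[cH:7]1` we have to make two bonds, C6-C7 and O2-C3. Nothing is drawn as breaking. C6 and N8 start out joined by a triple bond, as are C7 and C3, and on the right of the arrow each pair is joined inside a ring. O2 and N8 are bonded on both sides of the arrow. Let us trace that ring with a finger: O2, N8, C6, C7, C3, and back to O2. That is a ring of five atoms in the drawn product. The reacting atoms also form a ring of five atoms at the transition state, in all four members of the series.

Now let us see what the four members share and where they part. One molecule is the same in every case, `C=C[C:6]#[N+:8][O-:2]`, with a vinyl group on C6; it brings C6, N8 and O2. The other molecule brings C3 and C7. C7 carries a hydrogen every time, and C3 carries the group that varies. We write the four partners in a column: `[CH:7]#[C:3]OC` for methoxy, `[CH:7]#[C:3]COC` for methoxymethyl, `[CH:7]#[C:3]B(OC)OC` for dimethoxyboryl and `[CH:7]#[C:3]C(C)(C)C` for tert-butyl. The varied group is therefore bonded directly to a reacting atom: C3 is the carbon that takes O2, and C3 is in turn bonded to C7, the carbon that takes C6. In the product of the methoxy member, `C=C[c:6]1[cH:7][c:3](OC)[o:2][n:8]1`, we can see the group on the ring carbon next to O2, and the other three products are drawn in the same way.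

Let us sort the groups by the atom they bind to C3. That gives three sets: oxygen in methoxy, boron in dimethoxyboryl, and carbon in methoxymethyl and tert-butyl. The carbon set divides again. In methoxymethyl the attached carbon bears two hydrogens and a methoxy group, and in tert-butyl it bears three methyl groups. Oxygen appears in three of the four groups: bonded directly to C3 in methoxy, one atom removed in methoxymethyl and dimethoxyboryl. The tert-butyl group has none.

That leaves us with some open questions. How high is the climb for each partner? Does it shift when the atom on C3 changes from oxygen to boron to carbon? And which other quantity, taken one at a time, changes from member to member alongside it?

We fix the setting, unless another is named: electronic energy, ωB97M-V/def2-TZVP//B3LYP-D3(BJ)/def2-SVP, the gas phase, with a barrier measured from the separated molecules. Let us start with the climb itself. In the calculation, in rising order of the barrier in electronic energy above the separated molecules at ωB97M-V/def2-TZVP//B3LYP-D3(BJ)/def2-SVP in the gas phase: the dimethoxyboryl member, 12.3 kcal/mol; the methoxymethyl member, 13.8 kcal/mol, and the tert-butyl member, 14.0 kcal/mol, and the methoxy member, 14.2 kcal/mol, about the same. In the margin of the board we note a range of 1.9 kcal/mol between the lowest and the highest value of the barrier in electronic energy above the separated molecules at ωB97M-V/def2-TZVP//B3LYP-D3(BJ)/def2-SVP in the gas phase in the series.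

Now the two ends of the arrow. What does the reaction energy do from one partner to the next? Computed for the same four, in rising order of the reaction energy in electronic energy between the separate, relaxed molecules of the two sides at ωB97M-V/def2-TZVP//B3LYP-D3(BJ)/def2-SVP in the gas phase: the methoxy member, -95.0 kcal/mol; the tert-butyl member, -86.5 kcal/mol, and the methoxymethyl member, -86.2 kcal/mol, about the same; the dimethoxyboryl member, -80.8 kcal/mol. We leave that line on the board beside the barriers and turn to the top of the climb.

Before we read anything there, we agree that bond orders are Wiberg bond orders in the IAO basis and charges are IAO charges, at B3LYP-D3(BJ)/def2-SVP. Where on the path do the four saddle points stand? The transition state is early in all four members. Let us take the members by our three sets. With oxygen on C3, the two forming bonds have made 16% of their change in bond order on average at the transition state of the methoxy member. With boron on C3, the two forming bonds have made 18% of their change in bond order on average at the transition state of the dimethoxyboryl member. With carbon on C3, the two forming bonds have made 18% of their change in bond order on average at the transition state of the methoxymethyl member, and the two forming bonds have made 18% of their change in bond order on average at the transition state of the tert-butyl member.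

How evenly do the two new bonds change? In rising order of the synchronicity at the transition state: the methoxy member, 0.65; the dimethoxyboryl member, 0.71; the tert-butyl member, 0.77, and the methoxymethyl member, 0.80, about the same.

Next come the atoms themselves, beginning with C3, the atom that carries the group. We write a charge of 0.19 e on C3 at the transition state of the methoxy member beside a charge of -0.01 e on C3 at the transition state of the methoxymethyl member. Under them go a charge of -0.11 e on C3 at the transition state of the dimethoxyboryl member and a charge of 0.01 e on C3 at the transition state of the tert-butyl member.

And C7, the carbon that carries the hydrogen? In rising order of the charge on C7 at the transition state: the methoxy member, -0.33 e; the tert-butyl member, -0.26 e, and the methoxymethyl member, -0.25 e, about the same; the dimethoxyboryl member, -0.21 e.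

That leaves O2, the atom of the unchanging molecule that meets C3. Here we write a charge of -0.36 e on O2 at the transition state of the methoxy member beside a charge of -0.31 e on O2 at the transition state of the methoxymethyl member. Under them go a charge of -0.30 e on O2 at the transition state of the dimethoxyboryl member and a charge of -0.33 e on O2 at the transition state of the tert-butyl member.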